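Start with what is drawn. The dipole `[CH2:8]=[N+:1]=[N-:3]` has a methylene end, C8, a central nitrogen, N1, and a terminal nitrogen, N3. The alkene `C[Si](C)(C)/[CH:5]=[CH:7]/C` is trans, with a trimethylsilyl group on C5 and a methyl group on C7. Each alkene carbon bears one group, and the dipole can add in two orientations.

On the trimethylsilyl-bearing carbon at carbon path, C8-C5 forms and N3-C7 forms, giving `C[C@@H:7]1[N:3]=[N:1][CH2:8][C@H:5]1[Si](C)(C)C`. On the trimethylsilyl-bearing carbon at nitrogen path, C8-C7 forms and N3-C5 forms, giving `C[C@@H]1CN=N[C@H]1[Si](C)(C)C`. Both products are five-membered rings that hold a nitrogen-nitrogen double bond. In both paths the reacting atoms form a ring of five atoms at the transition state.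

What would one expect from the structures alone? The forecaster reasoned that the carbon end of the dipole would bond ahead of the nitrogen end. It reasoned that negative character would then gather on the alkene carbon not yet bonded to C8. The forecaster thought that silicon would take up such charge on its own carbon, and that a methyl group would do the opposite. It also reasoned that the tighter bond from C8 should go to the carbon with the smaller group, while the looser bond from N3 could go to the silyl carbon. The forecaster expected that the path with the trimethylsilyl-bearing carbon at nitrogen would have the lower barrier.

A word on conventions: what follows is electronic energy at ωB97M-V/def2-TZVP on geometries from B3LYP-D3(BJ)/def2-SVP in the gas phase wherever nothing else is named, with each barrier counted from the separated molecules. On the barriers, the blind forecast that the trimethylsilyl-bearing carbon at nitrogen path would have the lower barrier does not hold: the barrier in electronic energy above the separated molecules at ωB97M-V/def2-TZVP//B3LYP-D3(BJ)/def2-SVP in the gas phase on the trimethylsilyl-bearing carbon at nitrogen path, 15.8 kcal/mol, and that on the trimethylsilyl-bearing carbon at carbon path, 16.0 kcal/mol, are about the same.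

Now each saddle point in turn. For the bond orders, bond orders are Wiberg bond orders in the IAO basis, at B3LYP-D3(BJ)/def2-SVP. The optimised structure of one saddle point has C8-C5 at 2.27 Å and N3-C7 at 2.26 Å at the transition state of the trimethylsilyl-bearing carbon at carbon path. There C8-C5 stands at 35% of its change in bond order, and N3-C7 stands at 31% of its change in bond order. As for the sequence, C8-C5 and N3-C7 are about equally far along at the transition state of the trimethylsilyl-bearing carbon at carbon path.

The other orientation shows C8-C7 at 2.20 Å and N3-C5 at 2.38 Å at the transition state of the trimethylsilyl-bearing carbon at nitrogen path. Here C8-C7 stands at 37% of its change in bond order, and N3-C5 stands at 27% of its change in bond order. On the position along the way, the transition state is early in both paths.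

How do the two products compare in energy? In the calculation, the reaction energy in electronic energy between the separate, relaxed molecules of the two sides at ωB97M-V/def2-TZVP//B3LYP-D3(BJ)/def2-SVP in the gas phase on the trimethylsilyl-bearing carbon at nitrogen path, -38.7 kcal/mol, and that on the trimethylsilyl-bearing carbon at carbon path, -39.3 kcal/mol, are about the same.

What about the level used for the geometries? There the barrier in electronic energy above the separated molecules at B3LYP-D3(BJ)/def2-SVP in the gas phase on the trimethylsilyl-bearing carbon at nitrogen path, 11.6 kcal/mol, and that on the trimethylsilyl-bearing carbon at carbon path, 12.0 kcal/mol, are about the same.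

Back to the main barriers from the common zero: the barrier in electronic energy above the separated molecules at ωB97M-V/def2-TZVP//B3LYP-D3(BJ)/def2-SVP in the gas phase of the trimethylsilyl-bearing carbon at carbon path and that of the trimethylsilyl-bearing carbon at nitrogen path lie 0.2 kcal/mol apart, which counts as about the same. For a chemist choosing between the two regioisomers, the trimethylsilyl-bearing carbon at nitrogen path and the trimethylsilyl-bearing carbon at carbon path lie too close to name a winner.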